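We put the step on the board: `c1cc(OC(F)(F)F)cc(c1F)-c1ccc2c(c1)cc(o2)C[CH:3]C.[CH2:6]=[CH:5]C#N>>FC(F)(F)Oc1ccc(F)c(c1)-c1ccc2oc(cc2c1)C[C@@H:3](C)[CH2:6][CH:5]C#N`. One bond has to form: C3-C6 is the new bond. Nothing drawn breaks. C6-C5 drops to a single bond, and in the product C5 is the carbon with the unpaired electron.

Now we look at what sits on these atoms. C3 carries a hydrogen, a methyl group and a methylene group that ties it to the furan ring of the fused bicycle. C6 is the bare methylene end of the alkene, and C5 carries the cyano group. The aryl ring with the fluorine and the trifluoromethoxy group stands on the benzene ring of the fused system.

In kind, the step is an addition of a carbon radical to an alkene with an acceptor group.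

We write our questions beside the drawing. How close do C3 and C6 come at the transition state? How much has C6-C5 stretched there? How high does the barrier lie, and where does the step finish?

For the new bond, the computed structures have C3-C6 of length 2.35 Å at the transition state and C3-C6 at 1.55 Å at the path's end. We turn to the alkene bond, which measures C6-C5 at 1.33 Å at the path's reactant end, C6-C5 at 1.35 Å at the transition state and C6-C5 at 1.49 Å at the path's end.

That leaves the energies, and we fix our terms: the measure is gas-phase free energy (1 atm, 298 K, Grimme's treatment of low modes), from the partners' complex. Behind geometries and energies stands a neural network potential, OrbMol v2. In the calculation, this addition has a barrier that comes to 6.1 kcal/mol. The step as a whole has a reaction energy that comes to -23.8 kcal/mol between the two end minima. A single arrangement and conformer of the partners was followed, and a lower one is not ruled out. The potential was fitted to ωB97M-V/def2-TZVPD.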